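`C[n:9]1[nH][cH:3][n:1][c:2]1=O>>C[N:9]1N[CH:3]1[N:1]=[C:2]=O` Which atom of the ring is most negative at the transition state of the three places: the unsubstituted ring nitrogen between the carbonyl carbon and the ring methine carbon? As drawn, the reactant `C[n:9]1[nH][cH:3][n:1][c:2]1=O` is a five-membered ring of three nitrogens and two carbons with a carbonyl group and an N-methyl group; the product `C[N:9]1N[CH:3]1[N:1]=[C:2]=O` is a three-membered ring that bears an isocyanate group. N9-C3 forms and N9-C2 breaks.

The IAO charges on the labelled atoms, at B3LYP-D3(BJ)/def2-SVP, in e, each at the reactant end of the path, at the transition state and at the product end: C3 0.11, 0.26, 0.18; N9 -0.12, -0.14, -0.19; C2 0.46, 0.51, 0.54; N1 -0.35, -0.46, -0.33. N1 is the ring nitrogen without substituent, joined to the carbonyl carbon on one side and to the methine carbon on the other, and it is the nitrogen of the isocyanate group in the product; at the transition state N1 is more negative than at the reactant end of the path, by 0.11 e, and than at the product end, by 0.13 e. C3 is the methine carbon of the ring, placed between N1 and the nitrogen that bears hydrogen; the largest shift toward positive charge among the labelled atoms on the way to the transition state is C3's: 0.15 e.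

The Wiberg bond orders (IAO basis, at B3LYP-D3(BJ)/def2-SVP) of the bonds that change, again at the reactant end of the path, the transition state and the product end: N9-C3 0.06, 0.57, 0.97; N9-C2 1.07, 0.69, 0.02; C3-N1 1.67, 1.26, 1.01; C2-N1 1.08, 1.32, 1.91. N9 is the methyl-bearing nitrogen, bonded to the carbonyl carbon C2 in the reactant and to C3 in the product, and the four reacting atoms N9, C2, N1 and C3 make up the ring of the transition state; at the transition state N9-C3, which forms, has gone through 56% of its change in bond order, the most among the bonds that form or break, and N9-C2, which breaks, through 36%, the least. Over the bonds that form or break (N9-C3 and N9-C2), and not over those that only change their order, the synchronicity at the transition state comes to 0.78; at 1 all of them would have gone through the same share of their change in bond order. Reactant end of the path, transition state, product end: in that order, the sum of the Wiberg orders of the changing bonds that end at one atom: N1 (C3-N1 and C2-N1): 2.75, 2.58, 2.92, the transition state's the lowest of the three; C3 (N9-C3 and C3-N1): 1.73, 1.83, 1.98, the transition state's neither the lowest nor the highest of the three by as much as 0.10. Lowest at the transition state, by 0.10 or more against both ends, in 95, neither lowest nor highest by that much in 5, highest in 0: that is how the sum of the orders of an atom's changing bonds stands in every 100 labelled atoms, in the steps computed for this set as this one was, that have two or more such bonds and are more negative at the transition state than at either end of the path; N1 is among the 95 with the lowest sum at the transition state. For the passage from the five-membered ring to the isocyanate-bearing three-membered ring the calculation gives a barrier of 78.2 kcal/mol in electronic energy above the minimum at the reactant end of the path at ωB97M-V/def2-TZVP//B3LYP-D3(BJ)/def2-SVP in the gas phase.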